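`F[C:6]F.COC(=O)[C:8](F)=[CH2:7]`

Which bonds have to be made and broken among C6, C7 and C8 in `F[C:6]F.COC(=O)[C:8](F)=[CH2:7]>>COC(=O)[C@:8]1(F)[C:6](F)(F)[CH2:7]1`?

The step drawn here, read from left to right, is an addition of a singlet carbene to an alkene (cyclopropanation).

C6-C7 and C6-C8 are the two new bonds on the product side, and both end at C6. C7-C8, double on the left, drops to a single bond; no bond between two atoms is gone.

What does each molecule on the left bring? One is `F[C:6]F`, difluorocarbene: C6 is neutral, holds two fluorines and has two bonds in all. The other, `[CH2:7]=[C:8](F)C(=O)OC`, is an alkene with two different ends. C7 is a methylene end with two hydrogens. C8 carries one fluorine and the methyl ester group, bonded through the carbonyl carbon.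

What stands on the right? The product `COC(=O)[C@@:8]1(F)[CH2:7][C:6]1(F)F` holds a three-membered ring. C6, C7 and C8 are its ring atoms. C8 has four different neighbours there: C6, C7, the fluorine and the carbonyl carbon, and it is drawn as a stereocentre with one configuration. C6 has two like fluorines and C7 two like hydrogens, and neither of them is a stereocentre.

A reaction energy is the difference between the separate, relaxed molecules of the two sides; both levels are run on one set of geometries, from B3LYP-D3(BJ)/def2-SVP; the comparison is of electronic energies in the gas phase.

From B3LYP-D3(BJ)/def2-SVP to B3LYP-D3(BJ)/def2-TZVP this step's reaction energy goes from -48.2 kcal/mol to -39.8 kcal/mol: the reaction energy shifts by +8.4 kcal/mol.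

In this class, with 134 steps counted, the median shift is +9.4 kcal/mol, with eight of ten between +8.7 kcal/mol and +10.1 kcal/mol; this step is among those counted and lies under that span.

With a further step of this class in hand, the estimate of the reaction energy at B3LYP-D3(BJ)/def2-TZVP is the value at B3LYP-D3(BJ)/def2-SVP plus 9.4 kcal/mol; 0.7 kcal/mol is the margin (how far that span reaches from its median); it is the shift's spread that the margin measures: how near either level comes to the true value is another matter.

Worked on this step, -48.2 kcal/mol plus 9.4 kcal/mol makes -38.8 kcal/mol; the value computed at B3LYP-D3(BJ)/def2-TZVP is -39.8 kcal/mol; the two values lie 1.0 kcal/mol apart, outside the margin.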